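`C[N:4]=[N+:5]=[N-:3].Fc1ccccc1[C:9]#[CH:7]>>C[n:4]1[n:5][n:3][c:9](-c2ccccc2F)[cH:7]1`

`C=CC[N:4]=[N+:5]=[N-:3].Fc1ccccc1[C:9]#[CH:7]>>C=CC[n:4]1[n:5][n:3][c:9](-c2ccccc2F)[cH:7]1`

As drawn, from left to right, either reaction is a 1,3-dipolar cycloaddition of an azide to an alkyne.

The single change between the two structures is the group on N4: a methyl group in the methyl member, an allyl group in the allyl member. In the allyl member this group is a chain of three carbon atoms, joined to N4 through its methylene end and carrying a carbon-carbon double bond at its far end. Each azide is a chain of three nitrogen atoms, N4, N5 and N3, with a positive formal charge on N5 and a negative formal charge on the terminal N3. The partner is the same molecule in both reactions: a terminal alkyne in which C7 bears the hydrogen and C9 bears a benzene ring, with a fluorine on the ring carbon next to the point of attachment. Two bonds form in each member, N4-C7 and N3-C9, and none breaks. The varied group stands directly on an atom that gains a bond, and the double bond of the allyl group stays as drawn. The C7-C9 triple bond of the alkyne ends as a ring bond. Each product holds a triazole ring of five atoms, in the sequence N4, N5, N3, C9, C7. N4 carries the methyl or allyl group, C9 the fluorinated benzene ring and C7 its hydrogen.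

Each structure is the one optimised at B3LYP-D3(BJ)/def2-SVP, whatever the level of its energy; every barrier below is an electronic energy in the gas phase; either member's barrier starts from the separated molecules; which barrier is the lower is said only for gaps over 1.0 kcal/mol.

The methyl member comes to a barrier of 14.9 kcal/mol at B3LYP-D3(BJ)/def2-SVP, the allyl member to one of 13.3 kcal/mol; between the two lies a gap of 1.6 kcal/mol, the allyl member being the lower.

The methyl member's barrier stands at 18.5 kcal/mol and the allyl member's at 18.2 kcal/mol at B3LYP-D3(BJ)/def2-TZVP: the two lie 0.3 kcal/mol apart, too close to call.

From B3LYP-D3(BJ)/def2-SVP to B3LYP-D3(BJ)/def2-TZVP the methyl member's barrier moves by +3.6 kcal/mol and the allyl member's by +4.9 kcal/mol: the gap (the allyl member's barrier less the methyl member's) goes from -1.6 kcal/mol to -0.3 kcal/mol and so moves by 1.3 kcal/mol.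

Taking the counted pairs of the class together, 420 pairs of 327 reactions, the median size of a barrier's move is 3.9 kcal/mol, that of a gap's move 0.3 kcal/mol; 0.7 kcal/mol or less holds for eight of ten gaps; of the 226 pairs whose gap is called at B3LYP-D3(BJ)/def2-SVP, the order is kept at B3LYP-D3(BJ)/def2-TZVP by 183, turned round by 1 and too close to call for 42; this pair is among those counted.

For a further pair of this class, take the gap at B3LYP-D3(BJ)/def2-SVP as the estimate of the gap at B3LYP-D3(BJ)/def2-TZVP, usually to within 0.7 kcal/mol; a single barrier is another matter: its median move, 3.9 kcal/mol, is at least twice the gap's, 0.3 kcal/mol; these numbers are on the change of level alone, not on how true either level is.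

The gap of this pair moves by 1.3 kcal/mol, which lies beyond the 0.7 kcal/mol of eight in ten; the pair's order, called at B3LYP-D3(BJ)/def2-SVP, comes too close to call at B3LYP-D3(BJ)/def2-TZVP.

How often such an estimate holds was counted on some computed cases of the class; for further cases it may hold less often.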